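The question is how high the barrier of the step `OC[C@@H:3]1[C@@H:9]([O:4][C:6](C)=[O:2])[C@H](CN1Cc1cccc(c1)-n1cccc1)O>>[O:4]=[C:6]([OH:2])C.c1cccn1-c1cc(ccc1)CN1[C:3](=[CH:9][C@H](C1)O)CO` is, and how long O2-H3 and O4-C9 are at the transition state.

The forecaster pictured the carbonyl oxygen O2 of the acetate reaching around to take H3 from C3, and it expected O4-C9 to break in the same step.

This is a loss of acetic acid from an acetate.

The reactant is built on a five-membered ring with one nitrogen in it. C3 stands next to that nitrogen and bears H3 and a hydroxymethyl group. C9 is bonded to C3 and bears the acetate through O4. As drawn, O2-H3 forms, while O4-C9 and C3-H3 break. C9-C3 becomes double, C6-O2 becomes a single bond and C6-O4 rises to a double bond.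

The forecaster reasoned that O4-C9 would stretch well before the proton moved. It expected some cationic character at C9 and developing anionic character on the acetate. The proton was expected to sit in a fairly central position between C3 and O2.

For the barrier, the forecaster judged that a secondary centre at C9 should help compared with a primary ester. It reasoned that the ring should hold the acetate and H3 nearly eclipsed, so the torsional cost would be small. The cost of forming a double bond inside the ring was expected to offset some of that gain. The neighbouring hydroxyl carbon was expected to disfavour positive charge at C9 and to raise the barrier slightly. The forecaster expected the nitrogen lone pair to feed into the forming double bond and to lower the barrier slightly. It concluded that the barrier should lie slightly below that of simple secondary esters. The forecaster expected O4-C9 to be strongly stretched at the transition state and the proton to be nearly shared.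

Now the calculation.

The structures and energies come from a neural network potential, OrbMol v2. The potential mimics ωB97M-V in def2-TZVPD. The electronic energies were corrected by a small network trained on like steps at the potential's target DFT level.

Barriers count from the minimum at the start of the path, as gas-phase electronic energy.

The energy balance of the step is a reaction energy that comes to 3.3 kcal/mol, from one end of the path to the other, the products staying together as one complex. The height of the saddle point comes to a 50.0 kcal/mol barrier. A single initial conformer lies behind the barrier.

The blind guess of 44.0 kcal/mol for the barrier turned out 6.0 kcal/mol too low.

Next come the bonds. For the carbon-hydrogen bond at C3, the optimised structures show C3-H3 of length 1.09 Å at the path's reactant end, against C3-H3 at 1.25 Å in the transition state.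

The Wiberg bond orders are those of GFN2-xTB.

Around H3, the transition state has a bond order of 0.51 for C3-H3 in the transition state and a bond order of 0.25 for O2-H3. At C6, the same structure has a bond order of 1.42 for C6-O2 and a bond order of 1.48 for C6-O4. The ring bond and the bond to the leaving oxygen complete the set, with a bond order of 1.32 for C9-C3 and a bond order of 0.19 for O4-C9.

The carbon-oxygen bond at C9 shows O4-C9 at 1.45 Å at the reactant end, against O4-C9 at 2.21 Å in the transition structure.

The guess of 2.10 Å for O4-C9 proved 0.11 Å too short.

The new bond of the acid shows an O2-H3 separation of 0.99 Å at the product end of the path, against O2-H3 at 1.48 Å at the saddle point.

The guess of 1.28 Å for O2-H3 proved 0.20 Å too short. The electronic energies contain no zero-point energy, and a hydrogen moves in this step. Not drawn is a hydrogen bond at all three points, from a hydroxyl hydrogen to O4. A hydrogen bond that is not drawn joins a hydroxyl hydrogen to O2 at the start and at the transition state.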